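Start with what sits around the reacting atoms in the 4-bromophenyl member, `C[C:7](=[CH2:3])[O:8][CH2:9][C:4]#[C:1]c1ccc(Br)cc1`. C7 carries a methyl group, the terminal methylene C3 and the ether oxygen O8. O8 is joined to the methylene C9, C9 to the alkyne carbon C4, and C4 by the triple bond to C1. C1 carries the aryl ring, while C3 and C9 hold nothing but hydrogen besides their bonds to the chain.

Drawn as a reaction, the same member reads `C[C:7](=[CH2:3])[O:8][CH2:9][C:4]#[C:1]c1ccc(Br)cc1>>C[C:7]([CH2:3][C:1](c1ccc(Br)cc1)=[C:4]=[CH2:9])=[O:8]`. The new bond C3-C1 forms and O8-C9 breaks, and the reacting atoms form a ring of six atoms at the transition state. Along the way C7-O8 rises to a double bond, C3-C7 drops to a single bond, C9-C4 rises to a double bond, and the alkyne ends up as an allene across C1, C4 and C9. The ether comes out as a ketone, with C3 as the methylene that links the ketone carbon C7 to the allene.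

All four members share this chain and these bond changes. What differs is the group on C1, the carbon that takes the new bond. Three members put a ring carbon directly on C1: the 4-bromophenyl member has its bromine para to that point, the 3-nitrophenyl member `[CH2:3]=[C:7](C)[O:8][CH2:9][C:4]#[C:1]c1cccc([N+](=O)[O-])c1` has its nitro group meta, and the 4-cyanophenyl member `[CH2:3]=[C:7](C)[O:8][CH2:9][C:4]#[C:1]c1ccc(C#N)cc1` has its cyano group para. The fourth, `[CH2:3]=[C:7](C)[O:8][CH2:9][C:4]#[C:1]C[Si](C)(C)C`, has no ring at all: a methylene stands on C1, and the silicon with its three methyl groups stands on that methylene.

From these structures one would expect the group on C1 to matter. The forecaster reasoned that a group conjugated with the triple bond should lower the barrier, and that an electron-poor aryl ring should do this best. The forecaster expected that the 4-cyanophenyl member would have the lowest barrier because a para cyano group should withdraw directly through the ring onto C1. It reasoned that the 3-nitrophenyl member would come next because a meta nitro group should act only inductively. It judged that the 4-bromophenyl member would be the highest of the three aryl members because bromine should be a weak withdrawer. The forecaster reasoned that the (trimethylsilyl)methyl member would have the highest barrier of all because a saturated group should be unable to conjugate with the triple bond.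

For the energies, the level is ωB97M-V/def2-TZVP//B3LYP-D3(BJ)/def2-SVP in the gas phase, the energies are given in electronic energy and a barrier is counted from the reactant at its lowest located minimum, unless something else is named. The blind forecast that the barriers would rise in the order the 4-cyanophenyl member, the 3-nitrophenyl member, the 4-bromophenyl member and the (trimethylsilyl)methyl member stays open: the calculation does not settle it: in rising order of the barrier in electronic energy above the reactant at its lowest located minimum at ωB97M-V/def2-TZVP//B3LYP-D3(BJ)/def2-SVP in the gas phase: the 3-nitrophenyl member, 32.3 kcal/mol, and the (trimethylsilyl)methyl member, 32.5 kcal/mol, and the 4-cyanophenyl member, 32.7 kcal/mol, and the 4-bromophenyl member, 32.8 kcal/mol, about the same. The spread comes out as a range of 0.5 kcal/mol between the lowest and the highest value of the barrier in electronic energy above the reactant at its lowest located minimum at ωB97M-V/def2-TZVP//B3LYP-D3(BJ)/def2-SVP in the gas phase in the series.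

Which other quantity differs between the members? Take the overall reaction energy. In rising order of the reaction energy in electronic energy between the reactant and the product, each at its lowest located minimum at ωB97M-V/def2-TZVP//B3LYP-D3(BJ)/def2-SVP in the gas phase: the 3-nitrophenyl member, -23.8 kcal/mol, and the 4-bromophenyl member, -23.5 kcal/mol, and the 4-cyanophenyl member, -23.4 kcal/mol, about the same; the (trimethylsilyl)methyl member, -18.9 kcal/mol.

Now for the transition states themselves. The bond orders are of Wiberg's kind, in the IAO basis and the charges are IAO charges, at B3LYP-D3(BJ)/def2-SVP. The two forming and breaking bonds have made 40% of their change in bond order on average at the transition state of the 4-bromophenyl member, and the two forming and breaking bonds have made 40% of their change in bond order on average at the transition state of the (trimethylsilyl)methyl member.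

How evenly do the two bonds change? In rising order of the synchronicity at the transition state: the (trimethylsilyl)methyl member, 0.84, and the 4-bromophenyl member, 0.89, about the same; the 4-cyanophenyl member, 0.97, and the 3-nitrophenyl member, 0.98, about the same. At the transition state of the 3-nitrophenyl member, C3-C1 and O8-C9 are about equally far along, and at the transition state of the 4-cyanophenyl member, O8-C9 and C3-C1 are about equally far along.

Where does each saddle point sit along the path? The transition state of the 4-bromophenyl member is central, and the transition state of the (trimethylsilyl)methyl member is central. The transition state of the 3-nitrophenyl member is early, and the transition state of the 4-cyanophenyl member is early.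

The carbon-oxygen bond that breaks is easy to look at in the geometry. The optimised structures have O8-C9 at 1.79 Å at the transition state of the 4-bromophenyl member, O8-C9 at 1.71 Å at the transition state of the 3-nitrophenyl member and O8-C9 at 1.74 Å at the transition state of the 4-cyanophenyl member. Beside these stands O8-C9 at 1.82 Å at the transition state of the (trimethylsilyl)methyl member.

One charge is worth a look too, the one on the oxygen that ends up in the ketone. The calculation has O8 with a charge of -0.40 e at the transition state of the 4-bromophenyl member, O8 with a charge of -0.39 e at the transition state of the 3-nitrophenyl member and O8 with a charge of -0.39 e at the transition state of the 4-cyanophenyl member. Next to them comes O8 with a charge of -0.42 e at the transition state of the (trimethylsilyl)methyl member.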